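In `CO[C:1](=[O:7])[N-:6][N+:3]#[C:5]c1ncco1>>CO[c:1]1[o:7][c:5](-c2ncco2)[n:3][n:6]1`, the bond that has to be made is C5-O7, and no drawn bond is broken outright. The step drawn here, read from left to right, is a ring closure of an N-acyl nitrile imine to a 1,3,4-oxadiazole. The ring closes through the carbonyl oxygen of the alkoxycarbonyl group on nitrogen, not through that group's alkoxy oxygen. The reactant is an open chain that carries two opposite formal charges, the negative one on N6 and the positive one on N3. C1 is a carbonyl carbon: it bears the methoxy group, is double-bonded to O7 and is singly bonded to N6. N3 is triply bonded to C5, and C5 carries an oxazole ring, attached through the ring carbon that stands between that ring's nitrogen and oxygen. O7 and C5 are the two ends of the five-atom sequence O7, C1, N6, N3, C5, and the new bond joins these ends. The product is a five-membered ring with no formal charge, in which C1 and C5 are each bonded to O7, to one ring nitrogen and to one outer group: the methoxy group on C1, the oxazole ring on C5. As drawn, C1-O7 drops to a single bond and N6-C1 rises to a double bond. C5-N3, triple on the reactant side, is a double bond in the ring. By reaction energy is meant the difference between the reactant and the product, each at its lowest located minimum; the geometries come from B3LYP-D3(BJ)/def2-SVP and stay the same at both levels; the comparison is of electronic energies in the gas phase. From B3LYP-D3(BJ)/def2-SVP to B3LYP-D3(BJ)/def2-TZVP this step's reaction energy goes from -22.5 kcal/mol to -22.4 kcal/mol; the shift is +0.1 kcal/mol. In this class, with 134 steps counted, the median shift is +0.9 kcal/mol and eight of ten fall between +0.1 kcal/mol and +1.4 kcal/mol; this step is among those counted and lies at the lower end of that span. For a further step of this class, the estimate of the reaction energy at B3LYP-D3(BJ)/def2-TZVP is the value at B3LYP-D3(BJ)/def2-SVP plus 0.9 kcal/mol, usually to within 0.8 kcal/mol, as far as that span reaches from the median; the margin tells how well the one level can stand in for the other in this class, not how accurate either is. Applied to this step, the rule turns -22.5 kcal/mol into -21.6 kcal/mol (plus 0.9 kcal/mol); the value computed at B3LYP-D3(BJ)/def2-TZVP is -22.4 kcal/mol; 0.8 kcal/mol apart, inside the margin.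

How often such an estimate holds was counted on some computed cases of the class; for further cases it may hold less often.

B3LYP-D3(BJ)/def2-TZVP puts this step's reaction energy too high: on the same geometries ωB97M-V/def2-TZVP gives -33.1 kcal/mol.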